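`Fc1cc(F)cc([C:8]2=[CH:3][C@@H:6]([B:5]3OCCO3)[CH:1]=[CH:2]2)c1`

The boron atom B5, part of a cyclic ester ring with two oxygen atoms, sits on C6, which also carries a hydrogen atom, and the difluorophenyl group sits on C8: `Fc1cc(F)cc([C:8]2=[CH:3][C@@H:6]([B:5]3OCCO3)[CH:1]=[CH:2]2)c1>>Fc1cc(F)cc([C:8]2=[CH:2][C@H:1]([B:5]3OCCO3)[CH:6]=[CH:3]2)c1`. The carbon ring of the reactant has five members. C6 is its one saturated carbon; C3 and C1 flank it, C3 is doubly bonded to C8 and C1 is doubly bonded to C2. As drawn, from left to right, this step is a [1,5]-sigmatropic shift of a boryl group around a cyclopentadiene ring. The two sides of this step are mirror images of one molecule, which a drawing without stereo marks does not show: the step is degenerate. B5-C1 forms and B5-C6 breaks. C1-C2 drops to a single bond and C8-C3 drops to a single bond, while C6-C3 rises to a double bond and C2-C8 rises to a double bond.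

From these structures one would expect the empty orbital on boron to make the shift easy. The forecaster pictured boron bridging C6 and C1 at the transition state. It reasoned that the bond to C6 and the bond to C1 would change in concert. A path with no intermediate and no separate phase for either bond would then be expected. The forecaster judged that reactant and product should lie close in energy because the aryl group keeps the same place relative to the boron-bearing carbon on both sides. It concluded that the transition state should sit midway along the path. The forecaster reasoned that donation from the oxygen atoms would dampen the acceptor power of boron and that the barrier would be the larger for it.

Unless the sentence names something else, read every energy as electronic energy at B3LYP-D3(BJ)/def2-SVP in the gas phase and every barrier as measured from the minimum at the reactant end of the path. By bond order is meant the Wiberg bond order in the IAO basis, by charge the IAO charge. Take the two contacts of B5, to C1 and to C6: 3% into the stretch of the path in which the bonds change, the electronic energy at B3LYP-D3(BJ)/def2-SVP in the gas phase stands at 2.5 kcal/mol above the minimum at the reactant end of the path; B5-C1 is 2.27 Å long (bond order 0.10), B5-C6 is 1.59 Å long (0.85). Where does the transition state lie? The transition state is reached at 49% of the stretch of the path in which the bonds change. The blind forecast that the transition state would be central holds: judged by how far the bond changes have come at the transition state, 49% on average (under 40% early, over 60% late), the transition state is central; the per cent of the stretch says where it lies on the way, which is another measure. The climb to that saddle point comes out as a barrier of 13.3 kcal/mol at ωB97M-V/def2-TZVP//B3LYP-D3(BJ)/def2-SVP in the gas phase, in electronic energy, above the minimum at the reactant end of the path. The path's own profile has a barrier of 13.4 kcal/mol at B3LYP-D3(BJ)/def2-SVP in the gas phase, in electronic energy, above the minimum at the reactant end of the path. The blind forecast of 15.0 kcal/mol for the barrier in electronic energy above the minimum at the reactant end of the path at B3LYP-D3(BJ)/def2-SVP in the gas phase was 1.6 kcal/mol too high, which counts as a hit.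

Do the two bonds to boron change together or one after the other? B5-C1 reaches half of its change at 48% of the stretch of the path in which the bonds change, and B5-C6 reaches half of its change at 52% of that stretch. The blind forecast that the two bonds would change together along the path is left without a verdict here. For the profile as a whole, the forecast that the path would run in one stage holds: along the path the bonds change in one stage.

Past the transition state, the atoms to look at are again C1 and C6: 74% into the stretch of the path in which the bonds change, the electronic energy at B3LYP-D3(BJ)/def2-SVP in the gas phase stands at 7.1 kcal/mol above the minimum at the reactant end of the path; B5-C1 is 1.61 Å long (bond order 0.80), B5-C6 is 2.09 Å long (0.18). At 74% of that stretch the path is not yet at its end: the energy there lies 7.0 kcal/mol above the minimum at the product end of the path. The calculation gives a reaction energy of 0.1 kcal/mol at B3LYP-D3(BJ)/def2-SVP in the gas phase, in electronic energy, between the minima at the two ends of the path.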